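Notes to self, on one step and on what "the barrier" of it means: `CO[C:4](=[CH2:3])[CH-:9][N+:7](C)=[CH2:8]>>CO[C:4]1=[CH:9][N:7](C)[CH2:8][CH2:3]1`.

One bond has to be made: C8-C3 forms, joining the two methylene ends of the chain. Reading along that chain, the atoms run C3, C4, C9, N7, C8. Nothing is drawn as breaking outright. The rest is a reshuffle of double bonds: N7-C8 drops to a single bond, C4-C3 drops to a single bond, and C9-C4 rises to a double bond. In the reactant, N7 carries a formal plus charge and a methyl group, C9 carries a formal minus charge, and C4 bears the methoxy group. The product `COC1=CN(C)CC1` has no formal charges and holds a five-membered ring.

The step drawn here, read from left to right, is a 1,5-electrocyclisation of a C-vinyl azomethine ylide.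

Open points, to settle one at a time. How high is the saddle point on the way to that new bond? From which starting point is that height counted? With the structures kept, how far does the height move from one level of theory to the next? And where does the path end up?

As the convention for these notes, the level is ωB97M-V/def2-TZVP//B3LYP-D3(BJ)/def2-SVP in the gas phase and the energies are given in electronic energy, unless something else is named; a barrier is counted from the reactant at its lowest located minimum.

How high, then? Going from `C=C([CH-][N+](=C)C)OC` to the saddle point, the calculation finds an 11.5 kcal/mol barrier in electronic energy above the reactant at its lowest located minimum at ωB97M-V/def2-TZVP//B3LYP-D3(BJ)/def2-SVP in the gas phase.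

Now the starting point. There is one molecule here and no pair of partners to pull apart, so the question is which minimum serves as the zero. The minimum at the reactant end of the path is a starting point of its own. Counted from there, the same saddle point has a 9.8 kcal/mol barrier in electronic energy above the minimum at the reactant end of the path at ωB97M-V/def2-TZVP//B3LYP-D3(BJ)/def2-SVP in the gas phase. Both numbers describe one saddle point, and each is correct for its own zero.

Next, the level of theory. Going through the options side by side, keeping the structures of the saddle point and of the minima on both sides as B3LYP-D3(BJ)/def2-SVP gave them, the barrier in electronic energy above the reactant at its lowest located minimum in the gas phase is 13.2 kcal/mol at B3LYP-D3(BJ)/def2-SVP, 12.1 kcal/mol at M06-2X/6-31G(d), 13.5 kcal/mol at M06-2X/def2-TZVP, 12.3 kcal/mol at PBE0-D3(BJ)/def2-TZVP and 11.5 kcal/mol at ωB97M-V/def2-TZVP.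

Then the shifts, taken one at a time. Opening the series, set against B3LYP-D3(BJ)/def2-SVP, M06-2X/6-31G(d)//B3LYP-D3(BJ)/def2-SVP lowers the barrier, counted from the reactant at its lowest located minimum, by 1.1 kcal/mol, both in electronic energy in the gas phase. Next in the series, set against B3LYP-D3(BJ)/def2-SVP, M06-2X/def2-TZVP//B3LYP-D3(BJ)/def2-SVP moves the barrier, counted from the reactant at its lowest located minimum, by 0.3 kcal/mol, which counts as about the same, both in electronic energy in the gas phase. Last in the series, set against B3LYP-D3(BJ)/def2-SVP, PBE0-D3(BJ)/def2-TZVP//B3LYP-D3(BJ)/def2-SVP moves the barrier, counted from the reactant at its lowest located minimum, by 0.9 kcal/mol, which counts as about the same, both in electronic energy in the gas phase.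

Where does all this lead? The path ends with a reaction energy of -38.1 kcal/mol in electronic energy between the minima at the two ends of the path at B3LYP-D3(BJ)/def2-SVP in the gas phase. The same path carries a reaction energy of -44.3 kcal/mol in electronic energy between the minima at the two ends of the path at ωB97M-V/def2-TZVP//B3LYP-D3(BJ)/def2-SVP in the gas phase.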